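Bonds to make in `Br[C:9]([CH:4]=[CH2:3])=[CH2:7].COC[C:6](C)=[S:1]>>COC[C@:6]1(C)[CH2:7][C:9](Br)=[CH:4][CH2:3][S:1]1`: C7-C6 and C3-S1. I check the atoms one by one. C7 is the methylene end on C9, the carbon that carries the bromine. C3 is the methylene end on C4. C6 is the thiocarbonyl carbon, with a methyl and a methoxymethyl group on it, and S1 is its sulfur. No bond breaks as drawn. The double bonds move instead. C7-C9 drops to a single bond. C4-C3 drops to a single bond. C6-S1 drops to a single bond. C9-C4 rises to a double bond. So a ring closes through C6, C7, C9, C4, C3 and S1, six atoms in the drawn product.

The step drawn here, read from left to right, is a hetero-Diels-Alder reaction of a diene with a thiocarbonyl compound.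

Now I fix the calculation. The saddle point and the minima on both sides were optimised at B3LYP-D3(BJ)/def2-SVP in the gas phase. That is the geometry's own level. At the saddle point the reacting atoms form a ring of six atoms, and the shape is exo. Two further levels come in as single points on those geometries: B3LYP-D3(BJ)/6-31G(d) and M06-2X/6-31G(d).

What does each of these two levels do to the barrier? How high is the barrier at each level? And what does each level give for the whole step?

Energies are given in electronic energy at B3LYP-D3(BJ)/def2-SVP in the gas phase and a barrier is counted from the separated molecules, unless something else is named.

I start with the level whose name differs from the reference in the basis set alone. With B3LYP-D3(BJ)/def2-SVP as the reference, B3LYP-D3(BJ)/6-31G(d)//B3LYP-D3(BJ)/def2-SVP moves the barrier, counted from the separated molecules, by no more than 0.1 kcal/mol, in electronic energy in the gas phase: the two values count as about the same. Now the other single-point level. With B3LYP-D3(BJ)/def2-SVP as the reference, M06-2X/6-31G(d)//B3LYP-D3(BJ)/def2-SVP gives a barrier, counted from the separated molecules, that is 3.2 kcal/mol higher, in electronic energy in the gas phase.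

Those are the shifts. Next I write down the barriers themselves, in the same order, with the reference level at the head. The step has a 4.1 kcal/mol barrier above the separated molecules, in electronic energy at B3LYP-D3(BJ)/def2-SVP in the gas phase. The single point with the changed basis set gives a 4.0 kcal/mol barrier above the separated molecules, in electronic energy at B3LYP-D3(BJ)/6-31G(d)//B3LYP-D3(BJ)/def2-SVP in the gas phase. The remaining single point returns a 7.3 kcal/mol barrier above the separated molecules, in electronic energy at M06-2X/6-31G(d)//B3LYP-D3(BJ)/def2-SVP in the gas phase.

One question is left: the whole step, from the separated molecules to the finished ring. I keep the order. The reference level has a reaction energy that comes to -41.7 kcal/mol between the separate, relaxed molecules of the two sides, in electronic energy at B3LYP-D3(BJ)/def2-SVP in the gas phase. The next entry is a reaction energy that comes to -41.5 kcal/mol between the separate, relaxed molecules of the two sides, in electronic energy at B3LYP-D3(BJ)/6-31G(d)//B3LYP-D3(BJ)/def2-SVP in the gas phase. I close with a reaction energy that comes to -46.7 kcal/mol between the separate, relaxed molecules of the two sides, in electronic energy at M06-2X/6-31G(d)//B3LYP-D3(BJ)/def2-SVP in the gas phase.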